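A methyl group has to move, the forecaster thought on seeing the structures. I start there too. The reactant is `C/[CH:3]=[C:9](\C)[O:7][N:8]([CH3:1])O`, the product `C/[C:9](=[O+:7]/[N-:8]O)[CH:3](C)[CH3:1]`. I read the bonds off the drawing. C1 is the methyl carbon on N8. N8 also carries a hydroxyl group. N8 is joined to O7, O7 to C9, and C9 is doubly bonded to C3. C3 and C9 each carry a methyl group of their own. In the product C1 sits on C3. So the C1-N8 bond breaks and the C1-C3 bond forms. The drawing also tells me that C9-C3 drops to a single bond and that C9-O7 rises to a double bond. O7 ends with a formal positive charge, N8 with a formal negative one.

Now the forecaster's reasoning, kept short. The forecaster reasoned that a saturated methyl group should migrate poorly, because it would offer no pi system to support the partly bonded carbon. It pictured that carbon as flattened between its two partners, and it expected this to cost energy. The forecaster argued that the charge-separated product would get no help from a solvent, so the step should be endothermic. From that the forecaster inferred that the transition state would look like the product, a late one. The forecaster thought that the hydroxyl group and the other methyl groups would act as spectators. For the geometry it expected both partial bonds to C1 to be long. It reasoned that the forming bond should be the shorter of the two, because the transition state would be late. On the barrier it expected a high value and committed to a figure.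

I go on to the calculation, geometry before energy. I take the breaking bond and ask where it starts. The optimised reactant has a C1-N8 distance of 1.45 Å at the reactant end of the path. At the saddle point I find a C1-N8 distance of 2.21 Å at the transition state. For this bond, the forecast of 2.12 Å for C1-N8 was 0.09 Å too short, which counts as a hit.

Next the forming bond. The same structure shows a C1-C3 distance of 2.18 Å. The forecast of 2.02 Å for C1-C3 was 0.16 Å too short. For scale, the finished bond has a C1-C3 distance of 1.54 Å at the product end of the path.

Is this a true saddle point for the methyl shift? I check the vibration. The structure carries a single imaginary frequency of 487i cm-1. Within that mode, C1-C3 makes up 75% of the stretching of the two forming and breaking bonds in the imaginary mode, and C1-N8 makes up 25% of the stretching of the two forming and breaking bonds in the imaginary mode. And as to the course of the path, the path runs in one stage.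

How far have the bonds come? I need a definition before I go on: by bond order is meant the Wiberg bond order in the IAO basis, by charge the IAO charge, at B3LYP-D3(BJ)/def2-SVP. With that fixed, C1-C3 has made 44% of its change in bond order at the transition state, and C1-N8 has made 57% of its change in bond order. The two bonds of the backbone I take as plain values: a bond order of 1.45 for C9-C3 and a bond order of 1.15 for C9-O7. Then the summary measure: on average the two forming and breaking bonds stand at 50% of their change in bond order. Alongside it stands a synchronicity of 0.87 at the transition state. That brings me to where the saddle point lies on the path: the blind forecast that the transition state would be late does not hold: the saddle point is central.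

A look at the charges, each atom against itself. The migrating carbon begins as C1 with a charge of -0.28 e at the reactant end of the path and becomes C1 with a charge of -0.38 e at the transition state. The nitrogen begins as N8 with a charge of 0.10 e at the reactant end of the path and becomes N8 with a charge of -0.03 e at the transition state.

The energies are left. I fix the convention once: the level is ωB97M-V/def2-TZVP//B3LYP-D3(BJ)/def2-SVP in the gas phase and the energies are given in electronic energy, unless something else is named; a barrier is counted from the minimum at the reactant end of the path. From one end of the path to the other I get a 28.2 kcal/mol reaction energy in electronic energy between the minima at the two ends of the path at ωB97M-V/def2-TZVP//B3LYP-D3(BJ)/def2-SVP in the gas phase. The climb to the saddle point comes out as a barrier of 71.2 kcal/mol in electronic energy above the minimum at the reactant end of the path at ωB97M-V/def2-TZVP//B3LYP-D3(BJ)/def2-SVP in the gas phase. Set against that number, the blind forecast of 45.0 kcal/mol for the barrier in electronic energy above the minimum at the reactant end of the path at ωB97M-V/def2-TZVP//B3LYP-D3(BJ)/def2-SVP in the gas phase was 26.2 kcal/mol too low.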